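`CCC[NH2+:1][BH3-:4].C[C:5](CF)=[O:7]>>CCC[NH:1][BH2:4].C[C@H:5](CF)[OH:7]`

`C1CC1[NH2+:1][BH3-:4].C[C:5](CF)=[O:7]>>C1CC1[NH:1][BH2:4].C[C@@H:5](CF)[OH:7]`

One class holds both reactions shown: taken from left to right as drawn, either one is a transfer of two hydrogens from an amine borane to a carbonyl group.

The propyl member and the cyclopropyl member have the same carbonyl partner: C5 bears a methyl group and a fluoromethyl group and is doubly bonded to O7. Beside it on the left-hand side stands the amine borane, in which N1 is bonded to B4. N1 carries H1 and a positive formal charge, and B4 carries H4 and a negative formal charge. The right-hand side has two neutral molecules: an alcohol, in which the former H4 stands on C5 and the former H1 on O7, and a molecule in which N1 and B4 are bonded and bear neither of these two hydrogens. H1-O7 and H4-C5 are the new bonds of the right-hand side. H1-N1 and B4-H4 are gone, and C5-O7 drops to a single bond. The group that is changed stands on N1: the propyl member has an open chain of three carbons there, and the cyclopropyl member a three-membered carbon ring. On each side of each reaction this group is attached directly to N1, an atom whose bonds change, and it sits next to B4 across N1. It shares no molecule with C5 or O7 on either side.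

Lower means further towards the negative; at 1.0 kcal/mol or less apart, two reaction energies are too close to call; the structures of reactants and products were optimised once, in the gas phase, and both media use them; for both members the reaction energy is taken between the separate, relaxed molecules of the two sides, right-hand side less left-hand side; neither the kind of energy nor the level changes: each number is an electronic reaction energy at B3LYP-D3(BJ)/def2-SVP.

In the gas phase, -20.3 kcal/mol is computed as the reaction energy of the propyl member, -20.8 kcal/mol as that of the cyclopropyl member; neither is named as the lower, since 0.5 kcal/mol is too close to call.

The propyl member's reaction energy in a conductor-like polarizable continuum model of toluene amounts to -14.8 kcal/mol, the cyclopropyl member's to -16.3 kcal/mol; the difference comes to 1.5 kcal/mol, and the lower value belongs to the cyclopropyl member.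

Run the cyclopropyl member's reaction forwards and the propyl member's backwards, on paper: the energy of that exchange is the cyclopropyl member's reaction energy less the propyl member's.

The propyl member's reaction energy shifts by +5.5 kcal/mol between the gas phase and the conductor-like model of toluene; the cyclopropyl member's shifts by +4.5 kcal/mol; the difference reads -0.5 kcal/mol in the gas phase and -1.5 kcal/mol in the conductor-like model of toluene and so changes by 1.0 kcal/mol.

The count for this class covers 271 pairs built from 249 reactions: a reaction energy shifts by 5.8 kcal/mol in the median, a difference by 0.4 kcal/mol (sizes only); eight in ten differences change by 0.7 kcal/mol at most; a lower member is named in the gas phase in 198 pairs; in the conductor-like model of toluene that member stays lower in 190, gives way in none, and the call is too close in 8; the pairs counted for the class include this pair.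

Looking ahead to the next pair of this class, estimate the difference in the conductor-like model of toluene by the one in the gas phase; eight times out of ten the two lie within 0.7 kcal/mol; in 190 of the 198 ranked pairs the lower member stays the same; a difference changes by 0.4 kcal/mol in the median, a reaction energy on its own shifts by 5.8 kcal/mol: at least twice as much; the counts compare one setting with the other and give no verdict on the continuum model.

This pair: a change of 1.0 kcal/mol in the difference, outside the 0.7 kcal/mol that covers eight pairs in ten; the call is too close in the gas phase; in the conductor-like model of toluene the lower reaction energy belongs to the cyclopropyl member.

How often such an estimate holds was counted on some computed cases of the class; for further cases it may hold less often.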